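Let us take this one slowly, starting from what is drawn. The reactant is `N[CH:1]([CH:3]=[O:6])[C:9](=O)O`. Look at C1: it carries an amino group, a hydrogen, the aldehyde carbon C3 and the carboxyl carbon C9. C3 is doubly bonded to the oxygen O6 and bears a hydrogen of its own. C9 is the carbon of a carboxylic acid group, with one doubly bonded oxygen and one hydroxyl group. Now the product, `N/[CH:1]=[CH:3]/[O:6][C:9](=O)O`. Where has the carboxyl carbon gone? It sits on O6, and the amino group now stands on one end of a carbon-carbon double bond.

So you can write down the changes from the drawings alone. C9-O6 forms. C1-C9 breaks. C1-C3 rises to a double bond, and C3-O6 drops to a single bond. Which atoms take part? C1, C3, O6 and C9, and at the transition state the reacting atoms form a ring of four atoms. The carboxyl group travels from one end of a three-atom chain to the other.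

That leaves you with questions that the drawings do not settle. Does the path run through in one go, or does it pause somewhere? Where on the path does the transition state lie? How far has each of the two bonds to C9 come at that place? And how high is the barrier?

Two conventions, and then we walk. For the bonds, by bond order is meant the Wiberg bond order in the IAO basis. For the energies, barriers are counted from the minimum at the reactant end of the path; unless something else is named they are given in electronic energy, in the gas phase, at B3LYP-D3(BJ)/def2-SVP.

Begin at the reactant end and keep your eye on C9 and its two partners, C1 and O6. What do the two distances look like there? In the calculation, 1% into the stretch of the path in which the bonds change, the electronic energy at B3LYP-D3(BJ)/def2-SVP in the gas phase stands at 22.9 kcal/mol above the minimum at the reactant end of the path; C9-O6 is 2.39 Å long (bond order 0.03), C1-C9 is 1.68 Å long (0.83).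

Now move on along the path and ask the same thing again: how long is each of the two bonds to C9, and what bond order goes with each length? 49% into that stretch the energy stands at 56.3 kcal/mol; C9-O6 is 1.99 Å long (bond order 0.23), C1-C9 is 2.08 Å long (0.51).

Set the two points side by side in your notes and read the changes off for yourself.

Next, the shape of the whole path. Is there a stop on the way? The computed profile says that the path runs in one stage.

And where is the top? By the computed path, the transition state lies at 60% of the stretch of the path in which the bonds change. How does that place rate when you go by the bonds themselves? Here judged by how far the bond changes have come, the transition state is central.

What of the two bonds to C9 at that very place? The bond orders show that at the transition state, C1-C9 is further along than C9-O6. You can pin each bond down on its own as well: C1-C9 reaches half of its change at 52% of the stretch of the path in which the bonds change, and C9-O6 reaches half of its change at 66% of that stretch.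

That brings us to the height. The path we have just walked has a barrier in electronic energy above the minimum at the reactant end of the path at B3LYP-D3(BJ)/def2-SVP in the gas phase that comes to 61.1 kcal/mol. On the same geometries, the second method yields a barrier in electronic energy above the minimum at the reactant end of the path at ωB97M-V/def2-TZVP//B3LYP-D3(BJ)/def2-SVP in the gas phase that comes to 64.5 kcal/mol.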